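`c1ccc([C:8]2=[N:5][C@@H:9](c3ncco3)[CH2:1]2)cc1`

C8 carries a phenyl ring, and C9 carries an oxazole ring, attached through the oxazole carbon that stands between the oxygen and the nitrogen of that ring. C9 also bears one hydrogen. C1 is a methylene group with two hydrogens and no other substituent, and N5 bears no substituent at all. The reactant, `c1ccc(C2=N[C@@H](c3ncco3)C2)cc1`, is a four-membered ring of three carbons and one nitrogen, with one double bond in the ring. The labelled reaction is `c1ccc([C:8]2=[N:5][C@@H:9](c3ncco3)[CH2:1]2)cc1>>c1ccc([C:8](/[N:5]=[CH:9]\c2ncco2)=[CH2:1])cc1`. In the reactant, C8 and N5 share the ring's double bond, which makes C8 an imine carbon and N5 an imine nitrogen. C9 is the stereocentre of the ring and stands between N5 and C1, while C1 is the ring atom bonded to both C9 and C8.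

The ring opens at one bond: C1-C9 breaks. C1-C8 rises to a double bond. N5-C9 rises to a double bond. C8-N5 drops to a single bond. No hydrogen moves, and no bond of the phenyl ring or of the oxazole ring changes, so reactant and product are neutral isomers.

The product, `[CH2:1]=[C:8](/[N:5]=[CH:9]\c1ncco1)c1ccccc1`, is an open chain that runs from C1 through C8 and N5 to C9. C1 is now a terminal methylene group. The phenyl ring remains on C8, the inner carbon of the chain, which has C1 and N5 as its other two neighbours. The oxazole ring remains on C9, now the far end of the chain, and C9 keeps its hydrogen and is no longer a stereocentre. N5 stands between the carbon that bears the phenyl ring and the carbon that bears the oxazole ring.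

This reaction's class has a card, which rests on 35 reactions of our own computing; each is, as drawn, a four-electron ring opening of a 1-azetine, and has a path that joins its two ends; all of them are computed here along the path that forms the new stereogenic double bond in the (Z) form, start from a 2-methoxy-1-azetine with a group at position 4, a 2-phenyl-1-azetine with a group at position 4, a 4-methyl-1-azetine with a group at position 2 or a 1-azetine with a group at position 3, and have 11 to 15 non-hydrogen atoms in all. Energies are electronic energies at ωB97M-V/def2-TZVP//B3LYP-D3(BJ)/def2-SVP in the gas phase; a barrier counts from the minimum at the reactant end of the path. The card's median barrier is 41.9 kcal/mol, and eight of ten of its barriers lie between 37.4 kcal/mol and 43.8 kcal/mol. With each member left out in turn, the median of the others misses its barrier by 1.8 kcal/mol on the mean and comes within two kcal/mol for 69% of them. Made without this reaction, the estimate is 42.0 kcal/mol. Its calculated barrier is 38.4 kcal/mol. Among the card's barriers this one lies inside the span that holds eight of ten. The estimate came out 3.6 kcal/mol too high, a miss larger than the card's mean error of 1.8 kcal/mol. At the saddle point, for C1-C9 eight of ten of the card's reactions have 2.15 Å to 2.23 Å, the card estimates 2.16 Å, and the calculation gives 2.16 Å. As judged by how far its bonds have changed, the saddle point is central.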